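Bonds to look for, by label, in `O=c1o[cH:9][c:3](C(F)(F)F)[cH:2][cH:1]1.c1coc([C:4]#[CH:5])n1>>O=C1O[C@H:9]2[C:3](C(F)(F)F)=[CH:2][C@@H:1]1[C:4](c1ncco1)=[CH:5]2`: C1-C4 and C9-C5. As drawn, from left to right, this step is a Diels-Alder reaction of a 2-pyrone with an alkyne.

Left side first. The pyrone is a six-membered ring of five carbons and one oxygen, with the carbonyl carbon bonded to that ring oxygen. Starting from the carbonyl carbon and heading away from the ring oxygen, the ring runs C1, C2, C3, C9, and C9 closes back onto the ring oxygen. C1 and C9 are the diene ends: each carries a hydrogen, C1 is bonded to the carbonyl carbon and C9 to the ring oxygen. C2 carries a hydrogen, and C3 carries the trifluoromethyl group. The other partner is a terminal alkyne. C5 carries a hydrogen, and C4 is bonded to the carbon lying between oxygen and nitrogen in a five-membered oxazole ring.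

Now the right side. C1-C4 is a new bond, joining the carbon next to the carbonyl to the oxazole-bearing alkyne carbon. C9-C5 is the other new bond, joining the carbon next to the ring oxygen to the alkyne carbon with the hydrogen. No bond breaks outright in the drawing. C2-C3 rises to a double bond, C1-C2 drops to a single bond, C3-C9 drops to a single bond, and C4-C5 drops to a double bond. The product is a bicyclic lactone with C1 and C9 as bridgeheads. Its bridges are C2 and C3, C4 and C5, and the carbonyl carbon with the ring oxygen.

One set of geometries, optimised at B3LYP-D3(BJ)/def2-SVP, serves both levels; reaction energies are differences between the separate, relaxed molecules of the two sides; electronic energies in the gas phase are used throughout. This step's reaction energy reads -41.3 kcal/mol at M06-2X/def2-TZVP and -46.0 kcal/mol at ωB97M-V/def2-TZVP; the shift is -4.7 kcal/mol. Over 389 counted steps of this class, the median shift is -4.9 kcal/mol, with eight of ten between -5.9 kcal/mol and -4.3 kcal/mol; among those counted, this step lies inside that span. For a further step in this class, take 4.9 kcal/mol off its reaction energy at M06-2X/def2-TZVP to estimate the one at ωB97M-V/def2-TZVP; 1.0 kcal/mol is the margin (how far that span reaches from its median); the margin is on the shift between the two levels alone, not on how accurate either level is. Worked on this step, -41.3 kcal/mol less 4.9 kcal/mol makes -46.2 kcal/mol; the calculation at ωB97M-V/def2-TZVP has -46.0 kcal/mol, a gap of 0.2 kcal/mol, inside the margin.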